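`COC(=O)[C:1]1=[CH:5][CH:4]=[CH:8]C1.FC(F)C[CH:6]=[O:2]`

The ester group sits on C1 of the five-membered ring, next to C5, and the ring methylene joins C1 to C8. In the aldehyde, the carbonyl carbon C6 is double-bonded to O2 and carries a methylene that leads to the difluoromethyl group. The reaction as drawn is `COC(=O)[C:1]1=[CH:5][CH:4]=[CH:8]C1.FC(F)C[CH:6]=[O:2]>>COC(=O)[C@:1]12C[C@H:8]([CH:4]=[CH:5]1)[C@@H:6](CC(F)F)[O:2]2`. As drawn, from left to right, this step is a hetero-Diels-Alder reaction of a diene with a heterodienophile. Two bonds form, C8-C6 and C1-O2. C6-O2 drops to a single bond, C5-C1 drops to a single bond and C8-C4 drops to a single bond, while C4-C5 rises to a double bond. At the transition state the reacting atoms form a ring of six atoms, in the exo shape, with the ester carbonyl group s-trans to the reacting C5-C1 double bond.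

The forecaster reasoned that both partners were poor in electrons, the diene through its ester group and the aldehyde through the pull of the difluoromethyl group. It expected a barrier higher than for a matched pair. The forecaster reasoned that a carbonyl pi bond was stronger than an alkene pi bond and gave a weaker carbon-oxygen sigma bond in return. It expected the lost conjugation between ester and diene to be set against the two new sigma bonds, and it expected a downhill reaction of smaller size than for an all-carbon counterpart.

An energy scale is needed before any height can be named. Here the level is ωB97M-V/def2-TZVP//B3LYP-D3(BJ)/def2-SVP in the gas phase, energies are told in electronic energy and a barrier is measured from the separated molecules, save where something else is named. The transition state comes with a barrier of 22.0 kcal/mol in electronic energy above the separated molecules at ωB97M-V/def2-TZVP//B3LYP-D3(BJ)/def2-SVP in the gas phase. Concerning the height of the climb, the blind forecast of 23.0 kcal/mol for the barrier in electronic energy above the separated molecules at ωB97M-V/def2-TZVP//B3LYP-D3(BJ)/def2-SVP in the gas phase lies 1.0 kcal/mol over the calculated value and counts as a hit.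

From where is the climb counted? The two partners can also start as a complex. That start gives a barrier of 28.6 kcal/mol in electronic energy above the complex of the two partners at ωB97M-V/def2-TZVP//B3LYP-D3(BJ)/def2-SVP in the gas phase. Counted from the complex of the two partners the barrier in electronic energy at B3LYP-D3(BJ)/def2-SVP in the gas phase is 9.4 kcal/mol higher than counted from the separated molecules. The depth of the complex is no sharp number here: in a double-zeta basis close partners borrow each other's basis functions, and that lowers both the complex and the transition state by a few kcal/mol against the separated molecules.

The next comparison keeps the structures and changes the method. One set of structures, the saddle point and the minima on both sides as optimised at B3LYP-D3(BJ)/def2-SVP, gives a barrier in electronic energy above the separated molecules in the gas phase of 19.0 kcal/mol at B3LYP-D3(BJ)/def2-SVP, 22.5 kcal/mol at B3LYP-D3(BJ)/def2-TZVP, 23.6 kcal/mol at M06-2X/def2-TZVP, 24.3 kcal/mol at ωB97X-D/def2-TZVP and 22.0 kcal/mol at ωB97M-V/def2-TZVP. The shifts come one by one. Set against B3LYP-D3(BJ)/def2-SVP, B3LYP-D3(BJ)/def2-TZVP//B3LYP-D3(BJ)/def2-SVP raises the barrier, counted from the separated molecules, by 3.5 kcal/mol; both barriers are in electronic energy in the gas phase. Set against B3LYP-D3(BJ)/def2-SVP, M06-2X/def2-TZVP//B3LYP-D3(BJ)/def2-SVP raises the barrier, counted from the separated molecules, by 4.6 kcal/mol; both barriers are in electronic energy in the gas phase. Set against B3LYP-D3(BJ)/def2-SVP, ωB97X-D/def2-TZVP//B3LYP-D3(BJ)/def2-SVP raises the barrier, counted from the separated molecules, by 5.3 kcal/mol; both barriers are in electronic energy in the gas phase.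

What remains is where the step leads. The path closes with a -2.0 kcal/mol reaction energy in electronic energy between the minima at the two ends of the path at ωB97M-V/def2-TZVP//B3LYP-D3(BJ)/def2-SVP in the gas phase. The same path shows a 5.0 kcal/mol reaction energy in electronic energy between the minima at the two ends of the path at B3LYP-D3(BJ)/def2-SVP in the gas phase. The overall balance is a -9.3 kcal/mol reaction energy in electronic energy between the separate, relaxed molecules of the two sides at ωB97M-V/def2-TZVP//B3LYP-D3(BJ)/def2-SVP in the gas phase. The blind forecast of -12.0 kcal/mol for the reaction energy in electronic energy between the separate, relaxed molecules of the two sides at ωB97M-V/def2-TZVP//B3LYP-D3(BJ)/def2-SVP in the gas phase lies 2.7 kcal/mol under the calculated value.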